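What happens, bond by bond, in the step `O=[C:2]=[C:8](F)F.COC(=O)[C:6]#[C:4]C(C)(C)C>>COC(=O)[C:6]1=[C:4](C(C)(C)C)[C:2](=O)[C:8]1(F)F`, and how high is its barrier?

C8-C6 and C2-C4 have to form, so two new bonds close a ring. C8-C2 drops to a single bond, and C4-C6, drawn triple on the left, stands drawn double on the right. The product `COC(=O)[C:6]1=[C:4](C(C)(C)C)[C:2](=O)[C:8]1(F)F` holds a four-membered ring. The step drawn here, read from left to right, is a [2+2] cycloaddition of a ketene with an alkyne to a cyclobutenone. Partner A is `O=[C:2]=[C:8](F)F`, which bears C2 and C8, and partner B is `COC(=O)[C:6]#[C:4]C(C)(C)C`, which bears C4 and C6. In partner A, C2 carries the oxygen and C8 carries the two fluorine atoms; in partner B, C4 carries the tert-butyl group and C6 carries the ester group. Two questions follow from these structures. Which of the two new bonds has come further at the transition state, and which partner gives electrons to the other?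

In the optimised saddle point, C8-C6 at the transition state, 2.73 Å, is longer than C2-C4, 1.96 Å. The finished ring has C8-C6 measuring 1.52 Å at the product end of the path and C2-C4 measuring 1.51 Å. The charges are IAO charges and the bond orders are of Wiberg's kind, in the IAO basis, at B3LYP-D3(BJ)/def2-SVP. Turning to the bond orders, the bond order of C8-C6 at the transition state, 0.08, is smaller than that of C2-C4, 0.34. The bonds already present show a bond order of 1.48 for C8-C2 at the transition state and a bond order of 2.34 for C4-C6. Measured against the whole change, C8-C6 stands at 8% of its change in bond order, and C2-C4 stands at 34% of its change in bond order. Along the path C8-C6 lags behind C2-C4. The path has a single stage. Where does the saddle point lie between the two ends? On average the two forming bonds stand at 21% of their change in bond order at the transition state, and the transition state is early.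

Which way has charge moved? Partner A has taken up 0.23 e of charge at the transition state. Among the frontier orbitals, the gap from the HOMO of partner B to the LUMO of partner A at B3LYP-D3(BJ)/def2-SVP, 4.6 eV, is smaller than the gap from the HOMO of partner A to the LUMO of partner B at B3LYP-D3(BJ)/def2-SVP, 5.6 eV.

Now the energies. Energies are given in free energy (harmonic, 1 M) at ωB97M-V/def2-TZVP//B3LYP-D3(BJ)/def2-SVP in the gas phase and a barrier is counted from the complex of the two partners, unless something else is named. What does it cost to bring each partner into its shape at the transition state? The electronic distortion energy of partner A at B3LYP-D3(BJ)/def2-SVP in the gas phase, 15.3 kcal/mol, is larger than that of partner B, 4.0 kcal/mol. Opposite these costs stands an electronic interaction energy of -17.3 kcal/mol between the two distorted partners at the transition state at B3LYP-D3(BJ)/def2-SVP in the gas phase. How high is the climb? The calculation gives a 13.9 kcal/mol barrier in free energy (harmonic, 1 M) above the complex of the two partners at ωB97M-V/def2-TZVP//B3LYP-D3(BJ)/def2-SVP in the gas phase. Where does the step end? It ends with a reaction energy of -62.6 kcal/mol in free energy (harmonic, 1 M) between the minima at the two ends of the path at ωB97M-V/def2-TZVP//B3LYP-D3(BJ)/def2-SVP in the gas phase.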